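Methoxy member: `C=C/[CH:1]=[N+:3](\C)[CH2-:2].CO[C:4]#[CH:5]>>C=C[C@H:1]1[N:3](C)[CH2:2][CH:5]=[C:4]1OC`

Chloro member: `C=C/[CH:1]=[N+:3](\C)[CH2-:2].Cl[C:4]#[CH:5]>>C=C[C@@H:1]1[N:3](C)[CH2:2][CH:5]=[C:4]1Cl`

Taken from left to right as drawn, the one reaction is a 1,3-dipolar cycloaddition of an azomethine ylide to an alkyne and so is the other.

Same in both the methoxy member and the chloro member: the left-hand side holds the azomethine ylide, with a vinyl group on C1, a methyl group on N3, C1 double-bonded to N3, a positive formal charge on N3 and a negative one on the methylene carbon C2. Its partner is a terminal alkyne, C4 triple-bonded to C5, with one hydrogen on C5. The right-hand side is a single neutral molecule, a five-membered ring running C1, N3, C2, C5, C4 and back to C1. The new bonds are C1-C4 and C2-C5. C1-N3 drops to a single bond, C4-C5 drops to a double bond, and the formal charges on N3 and C2 are gone. The one group that changes is the methoxy group of the methoxy member, bound through its oxygen, against the chlorine atom of the chloro member. It is bonded to C4 on both sides of each reaction, so it sits directly on an atom whose bonds change, at one end of the new C1-C4 bond. On the right-hand side C1 and C5 flank C4, and C2 and N3 lie further off.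

A reaction energy is, for both members, the difference between the separate, relaxed molecules of the two sides, left-hand side subtracted from right-hand side; which member has the lower, that is the more negative, reaction energy is said only for differences above 1.0 kcal/mol; the four numbers rest on the structures optimised in the gas phase; the four reaction energies are electronic energies, computed at B3LYP-D3(BJ)/def2-SVP.

The reaction energies in the gas phase are -87.7 kcal/mol (the methoxy member) and -85.2 kcal/mol (the chloro member); the two differ by 2.5 kcal/mol, with the methoxy member the lower.

Taken in a conductor-like polarizable continuum model of toluene, the reaction energy is -84.9 kcal/mol in the methoxy member's case and -83.2 kcal/mol in the chloro member's: the methoxy member is lower in reaction energy by 1.7 kcal/mol.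

The difference, the chloro member's reaction energy less the methoxy member's, is itself a reaction energy: that of a formal exchange, the chloro member's reaction run forwards and the methoxy member's run backwards.

As the medium changes, the methoxy member's reaction energy shifts by +2.8 kcal/mol, the chloro member's by +2.0 kcal/mol; with its sign, the difference is +2.5 kcal/mol before and +1.7 kcal/mol after the change, 0.8 kcal/mol apart.

For 545 pairs from 374 reactions of the class, this change of medium shifts a reaction energy by 2.3 kcal/mol and the difference within a pair by 0.4 kcal/mol, median sizes; in eight pairs out of ten the difference changes by at most 0.8 kcal/mol; for the 468 pairs that can be ranked in the gas phase, the ranking in the conductor-like model of toluene is the same in 462, reversed in none and too close to call in 6; that count includes this pair.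

If the pair is a new one of this class, take the difference in the conductor-like model of toluene to be its value in the gas phase: within 0.8 kcal/mol of that value eight times out of ten; in 462 of the 468 ranked pairs the lower member stays the same; for a single reaction energy the median shift is 2.3 kcal/mol, two times the difference's 0.4 kcal/mol or more; the accuracy of the continuum model is not what these counts test.

Carried over unchanged, this pair's difference would be off by 0.8 kcal/mol, within the 0.8 kcal/mol allowed; the methoxy member stays the lower member, in the gas phase and in the conductor-like model of toluene.

How often such an estimate holds was counted on some computed cases of the class; for further cases it may hold less often.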